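The forecaster in this case worked from drawings and a short list. It had the structures, the bonds that change, the level of theory and the medium, and it had no number from the calculation: no energy, no length, no bond order. The reaction before it is `NC(=O)[C@H:3]([OH:6])[CH3:8]>>NC(=O)[C:3](=[O:6])[CH3:8].[H][H]`. On the left, C3 carries the hydroxyl group with O6 and H6, the hydrogen H3, the carboxamide group and the methyl carbon C8, which bears H8. On the right, C3-O6 rises to a double bond, C8 is still a methyl carbon and now bears the former H3, and H6 and H8 have left as a hydrogen molecule. Three bonds break: C8-H8, C3-H3 and O6-H6. Two bonds form: H8-H6 and C8-H3. The drawing leaves open how high the step stands and how far each bond has come at its top.

The forecaster reasoned that the change would need a multicenter arrangement spread over an oxygen, two carbons and three hydrogens. It judged that the carboxamide group on C3 would give little help. It argued that a bond between a hydroxyl hydrogen and an unactivated methyl hydrogen would be costly to make, since both would have to be partly detached before any bonding between them was gained. The forecaster expected a barrier on the scale of a four-center loss of dihydrogen made worse by the extra hydride migration. It reasoned that the hydrogen molecule and the new carbon-hydrogen bond would both be largely formed before the system descended, so the transition state should be late. C8-H3 should already be short at that point, and H8-H6 should stand close to a stretched hydrogen molecule.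

The calculation takes these questions one at a time. Unless something else is named, an energy here is an electronic energy at B3LYP-D3(BJ)/def2-SVP in the gas phase, and a barrier is counted from the minimum at the reactant end of the path. The saddle point on this path has a single imaginary frequency of 1201i cm-1, and the path has a single stage. The climb to it comes out as a barrier of 95.5 kcal/mol in electronic energy above the minimum at the reactant end of the path at B3LYP-D3(BJ)/def2-SVP in the gas phase. The blind forecast of 85.0 kcal/mol for the barrier in electronic energy above the minimum at the reactant end of the path at B3LYP-D3(BJ)/def2-SVP in the gas phase came out 10.5 kcal/mol too low. The overall balance of the conversion is a reaction energy of 18.4 kcal/mol in electronic energy between the minima at the two ends of the path at B3LYP-D3(BJ)/def2-SVP in the gas phase.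

Next comes the geometry at the top. The reacting atoms form a ring of six atoms at the transition state. For the hydrogen molecule that leaves, the pair of values is H8-H6 measuring 0.76 Å at the product end of the path and H8-H6 measuring 0.88 Å at the transition state. The forecast of 0.95 Å for H8-H6 came out 0.07 Å too long, which counts as a hit. The bond that carries H3 onto C8 shows C8-H3 measuring 1.10 Å at the product end of the path and C8-H3 measuring 1.67 Å at the transition state. The forecast of 1.35 Å for C8-H3 came out 0.32 Å too short. The three bonds that break start from C8-H8 measuring 1.10 Å at the reactant end of the path, C3-H3 measuring 1.10 Å and O6-H6 measuring 0.97 Å. Those three then reach C8-H8 measuring 1.87 Å at the transition state, C3-H3 measuring 1.20 Å and O6-H6 measuring 1.56 Å. Then the motion at the saddle point. Of the stretching of the several forming and breaking bonds in the imaginary mode, C8-H8 makes up 31%, and of the stretching of the several forming and breaking bonds in the imaginary mode, C3-H3 makes up 4%.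

What remains is how far each bond has come. By bond order is meant the Wiberg bond order in the IAO basis, by charge the IAO charge. The two forming bonds give H8-H6 with a bond order of 0.68 at the transition state and C8-H3 with a bond order of 0.24. For the carbon-oxygen bond the calculation has C3-O6 with a bond order of 1.27. On the forming side, H8-H6 stands at 69% of its change in bond order, and C8-H3 stands at 25% of its change in bond order. On the breaking side, C8-H8 stands at 75% of its change in bond order, C3-H3 stands at 32% of its change in bond order, and O6-H6 stands at 73% of its change in bond order. In sequence, along the path C8-H8 changes before C3-H3, and along the path O6-H6 changes before C8-H3. The step also has a synchronicity of 0.76 at the transition state. On average the several forming and breaking bonds stand at 55% of their change in bond order at the transition state. The blind forecast that the transition state would be late does not hold: this is a central transition state.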